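`C/[N:5]=[CH:7]/[CH:8]=[C:3](/c1cc(F)cc(F)c1)[O:6][C:2](C)=O>>C[N:5](/[CH:7]=[CH:8]\[C:3](c1cc(F)cc(F)c1)=[O:6])[C:2](C)=O`

`C/[N:5]=[CH:7]/[CH:8]=[C:3](/c1c(F)c(F)c(F)c(F)c1F)[O:6][C:2](C)=O>>C[N:5](/[CH:7]=[CH:8]\[C:3](c1c(F)c(F)c(F)c(F)c1F)=[O:6])[C:2](C)=O`

As drawn, from left to right, either reaction is a 1,5-shift of an acyl group from oxygen to nitrogen.

One thing differs between these two structures: the fluorinated ring on C3. The 3,5-difluorophenyl member has two fluorine atoms on that ring, and the pentafluorophenyl member has fluorine on every ring carbon except the one bonded to C3. Everything else in the two drawings is the same. Each starting material is an open chain, an imine joined to an enol acetate. A methyl group stands on N5, N5 is double-bonded to C7, C7 is joined to C8, and C8 is double-bonded to C3. C3 holds the ring and also O6, and O6 holds the acetyl group through its carbonyl carbon, C2.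

In both members, N5-C2 forms and O6-C2 breaks, which hands the acetyl group from oxygen to nitrogen along the chain. As drawn, the bonds of the chain change with it: C3-O6 rises to a double bond, C8-C3 drops to a single bond, C7-C8 rises to a double bond, and N5-C7 drops to a single bond. C3 is an end of neither the bond that forms nor the bond that breaks. It is bonded to O6, the atom that parts from C2, so the ring stands one atom away from a reacting atom. Each product is an amide and a ketone in one chain: N5 holds the methyl group, the acetyl group and C7, and C3 is the ketone carbon bearing the ring.

The two barriers have the same kind of zero: the reactant at its lowest located minimum; the level and the medium stay the same throughout: B3LYP-D3(BJ)/def2-SVP, in the gas phase; gaps of 1.0 kcal/mol or less are left uncalled; both kinds of energy are computed on one set of geometries, optimised at B3LYP-D3(BJ)/def2-SVP, with the harmonic frequencies from there; for the free energies every molecule counts as an ideal gas at 1 atm and 298.15 K.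

In electronic energy the barrier is 7.5 kcal/mol for the 3,5-difluorophenyl member and 10.9 kcal/mol for the pentafluorophenyl member; between the two lies a gap of 3.4 kcal/mol, the 3,5-difluorophenyl member being the lower.

The 3,5-difluorophenyl member's barrier stands at 10.0 kcal/mol and the pentafluorophenyl member's at 12.5 kcal/mol in free energy; between the two lies a gap of 2.5 kcal/mol, the 3,5-difluorophenyl member being the lower.

The change from electronic energy to free energy moves the 3,5-difluorophenyl member's barrier by +2.5 kcal/mol and the pentafluorophenyl member's by +1.6 kcal/mol; the gap between the two, counted as the pentafluorophenyl member's barrier less the 3,5-difluorophenyl member's, changes from +3.4 kcal/mol to +2.5 kcal/mol, by 0.9 kcal/mol.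

Across 171 counted pairs of 150 reactions in this class, the same change of the kind of energy moves a barrier by 2.2 kcal/mol in the median and a pair's gap by 0.4 kcal/mol, sizes without sign; eight of ten gaps move by 1.0 kcal/mol or less; where the gap is called in electronic energy, in 103 pairs, the order holds in free energy in 92, turns in none and is too close to call in 11; this pair is among those counted.

When a further pair of the class is taken up, the gap in electronic energy stands for the gap in free energy, give or take 1.0 kcal/mol in eight cases of ten; against a gap's 0.4 kcal/mol, a barrier's own median move is 2.2 kcal/mol: twice as much or more; these numbers leave aside how near the harmonic treatment comes to the truth.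

Here the gap moves by 0.9 kcal/mol, which is within the allowance of 1.0 kcal/mol; and the order stands: the lower barrier is the 3,5-difluorophenyl member's in electronic energy and in free energy.

How often such an estimate holds was counted on some computed cases of the class; for further cases it may hold less often.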